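What has to happen to the bonds in `CC(C)/[CH:9]=[CH:4]/[CH2:5][O:8][C:2](N(C)C)=[S:7]>>CC(C)[C@@H:9]([CH:4]=[CH2:5])[S:7][C:2](N(C)C)=[O:8]`, and how high is the barrier of this step?

S7-C9 has to form and O8-C5 has to break. The step drawn here, read from left to right, is a [3,3] rearrangement of an O-allylic thiono compound to the S-allylic thiolo compound, drawn as one step. In the reactant, C2 carries S7 by a double bond, O8 by a single bond, and a dimethylamino group. O8 is joined to C5, a methylene carbon, and C5 is joined to C4. C4 and C9 share a trans double bond, and C9 bears an isopropyl group and one hydrogen. In the product, S7 is joined to C9 and to C2. C2-O8 rises to a double bond, and S7-C2 drops to a single bond. C5-C4 rises to a double bond, with C5 as a methylene end, and C4-C9 drops to a single bond. C9 carries S7, C4, the isopropyl group and one hydrogen, and the product is drawn with one configuration at that centre. At the saddle point, S7, C2, O8, C5, C4 and C9 form a ring of six atoms, in a chair.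

A solvent model enters by single points alone, on the geometries optimised in the gas phase; every barrier here is an electronic energy at B3LYP-D3(BJ)/def2-SVP; a barrier is counted from the reactant at its lowest located minimum. The barrier of this step is 26.4 kcal/mol in the gas phase, 25.6 kcal/mol in a conductor-like polarizable continuum model of toluene; the shift with the change of medium is -0.8 kcal/mol. Taking the 367 counted steps of the class together, the median shift of the barrier is -0.9 kcal/mol; eight of ten lie between -1.3 kcal/mol and -0.3 kcal/mol; this step is one of the counted; it lies within that span. Where a further step of this class comes in, take 0.9 kcal/mol off the value in the gas phase, and the result estimates that step's barrier in the conductor-like model of toluene; the margin on that is 0.6 kcal/mol, the span's greatest distance from the median; such a margin leaves the continuum model's own error aside; with 0.6 kcal/mol of margin on 0.9 kcal/mol, eight cases of ten share the sign of the shift, while its size runs from -1.3 kcal/mol to -0.3 kcal/mol. Worked through for this step, 26.4 kcal/mol less 0.9 kcal/mol equals 25.5 kcal/mol; the calculation in the conductor-like model of toluene gives 25.6 kcal/mol, and that leaves 0.1 kcal/mol, inside the margin; the barrier in the gas phase, left as it is, lies 0.8 kcal/mol from the value computed in the conductor-like model of toluene.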